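The bonds that have to be made and broken can be read off `C[S@@:7](=[N:3]C(=O)c1ccoc1)[C:4](C)(C)[CH3:2]>>C[S:7][NH:3]C(=O)c1ccoc1.C[C:4](C)=[CH2:2]`: H2-N3 forms, and H2-C2 and C4-S7 break. As drawn, from left to right, this step is a syn elimination of a sulfilimine over five centres, the nitrogen taking the beta hydrogen, giving an alkene and a sulfenamide. In the reactant, S7 carries three groups: a methyl group, the carbon C4, and N3, to which it is drawn with a double bond. S7 is drawn as a stereocentre. C4 bears two methyl groups besides C2, which is itself a methyl carbon and carries H2. N3 bears an acyl group, whose carbonyl carbon is attached to a furan ring of five atoms, one of them oxygen. H2 passes from C2 to N3, and C4 parts from S7. In the alkene, isobutene, C2-C4 rises to a double bond, and C2 is a methylene end. The sulfenamide has a sulfur-nitrogen single bond, and N3 is an amide nitrogen bearing the former H2. S7 has two neighbours there and is drawn with no stereocentre. A solvent model enters by single points alone, on the geometries optimised in the gas phase; as its zero a barrier has the reactant at its lowest located minimum; all barriers rest on electronic energies from B3LYP-D3(BJ)/def2-SVP. This step's barrier is 20.8 kcal/mol in the gas phase and 22.6 kcal/mol in a conductor-like polarizable continuum model of acetonitrile: the change of medium shifts the barrier by +1.8 kcal/mol. Taking the 75 counted steps of the class together, the barrier shifts by a median of +3.2 kcal/mol, in eight of ten steps by +1.2 kcal/mol to +4.6 kcal/mol; this step belongs to those counted and lies within that span. For a further step that belongs to this class, the barrier in the conductor-like model of acetonitrile is estimated as the one in the gas phase plus 3.2 kcal/mol; the margin on that is 2.0 kcal/mol, the span's greatest distance from the median; what the margin covers is the shift's spread among the counted steps, not a model's error; at 2.0 kcal/mol the margin is over half of the median's 3.2 kcal/mol: the rule says which way the barrier shifts rather than how far. Worked through for this step, 20.8 kcal/mol plus 3.2 kcal/mol equals 24.0 kcal/mol; computed in the conductor-like model of acetonitrile, the barrier is 22.6 kcal/mol; the gap, 1.4 kcal/mol, lies inside the margin; had nothing been added, 1.8 kcal/mol would lie between the two. This step's gas-phase barrier is better taken from ωB97M-V/def2-TZVP, which on the same geometries gives 33.0 kcal/mol.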